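In `COC(OC)[C:3]([N-:9][N+:7]#[C:1]C)=[C:5](C)[CH3:8]>>COC(OC)/[C:3](=[N:9]/[N:7]=[CH:1]/C)[C:5](C)=[CH2:8]`, C1 carries a methyl group and is triple-bonded to N7. At the other end of the chain, N9 stands on C3, and C3 also bears a carbon with two methoxy groups. A double bond joins C3 to C5, and C5 bears two methyl groups, one of which is C8, the carbon that holds H8.

As drawn, from left to right, this step is a [1,6] shift of hydrogen from a methyl group, cis to the dipole on the far carbon of the vinyl group, to the nitrile carbon of an N-vinyl nitrile imine, giving an azine. This shift is one of two rival steps of this nitrile imine, and this calculation does not show it to beat the other, ring closure to a 4H-pyrazole.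

Which molecule stands on each side? The reactant is the nitrile imine, neutral overall, with a formal positive charge on N7 and a formal negative charge on N9. The product is the azine, in which no atom carries a formal charge.

Which bonds to hydrogen change? H8 passes from C8 to C1: the H8-C8 bond breaks and the H8-C1 bond forms.

What becomes of the bonds between the other atoms? C8-C5 rises to a double bond, which leaves a methylene end on C5. C5-C3 drops to a single bond, and C3-N9 rises to a double bond. N7-C1, triple in the reactant, is double in the product, where C1 bears the former H8 beside its methyl group.

Both levels are run on one set of geometries, from B3LYP-D3(BJ)/def2-SVP; electronic energies in the gas phase are used throughout; by reaction energy is meant the difference between the reactant and the product, each at its lowest located minimum. This step's reaction energy reads -20.1 kcal/mol at B3LYP-D3(BJ)/def2-SVP and -21.8 kcal/mol at B3LYP-D3(BJ)/def2-TZVP; that is a shift of -1.7 kcal/mol. In this class, with 99 steps counted, the median shift is -1.4 kcal/mol and eight of ten fall between -1.9 kcal/mol and -0.7 kcal/mol; this step, not one of those counted, lies inside that span. With a further step of this class in hand, the reaction energy at B3LYP-D3(BJ)/def2-TZVP is estimated as the one at B3LYP-D3(BJ)/def2-SVP less 1.4 kcal/mol, allowing 0.7 kcal/mol (how far that span reaches from its median); such a margin covers the move from one level to the other and says nothing of the error left at the second. Applied to this step, the rule turns -20.1 kcal/mol into -21.5 kcal/mol (less 1.4 kcal/mol), where B3LYP-D3(BJ)/def2-TZVP gives -21.8 kcal/mol; the difference, 0.3 kcal/mol, is inside the margin; without the median shift the two values lie 1.7 kcal/mol apart.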